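A: The forecaster saw the structures, the bonds that change, the level and the medium. It saw no energy, no length and no geometry of the transition state. The reaction as drawn is `c1cc(ccc1)C[N:4]([CH2:1])c1c(=O)c(c1N)=O.O(C)C([CH:7]=[CH2:2])=O>>c1ccc(cc1)C[N:4](c1c(c(=O)c1=O)N)[CH2:1][CH2:2][CH:7]C(=O)OC`.

B: What can anyone read off those structures?

A: The substrate carries a four-membered ring with two carbonyl groups and an amino group. N4 binds that ring, a benzyl group and the methylene carbon C1. In the methyl acrylate, C2 is the terminal alkene carbon and C7 bears the ester group. C1-C2 forms.

B: The step is an attack of a carbon radical on an alkene that carries an acceptor group.

A: Agreed. Now the forecaster's case. It reasoned that attack at C2 would leave a radical on C7, stabilised by the ester group.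

B: What did it make of the nitrogen?

A: It reasoned that a radical beside an amine nitrogen would ordinarily be strongly nucleophilic. The forecaster thought the ring would draw the lone pair of N4 away from C1. That should reduce both the stabilisation of the radical and its nucleophilicity.

B: What would that do to the barrier?

A: Polar assistance at the transition state should be weaker, while the less stabilised radical should keep the addition clearly exothermic. The forecaster reasoned that these two effects would partly cancel.

B: Did the partners' contacts enter its estimate?

A: The forecaster reasoned that the bound partners would retain their contacts only in part at the saddle point, and that this would add to the barrier.

B: And the geometry?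

A: The forecaster reasoned that an exothermic addition of this kind should have an early transition state, with a long forming bond.

B: Then let us have the calculation. How high is the step?

A: For the energies, the scale is gas-phase electronic energy, from the two partners' complex. Both geometries and energies stem from a neural network potential named OrbMol v2. This step has a barrier of 4.1 kcal/mol. The blind forecast of 8.0 kcal/mol for the barrier came out 3.9 kcal/mol too high. The barrier counts from one conformer and arrangement of the partners, and a lower one is not ruled out.

B: And the overall energy change?

A: The calculation puts the step at a -22.8 kcal/mol reaction energy, between the two end minima.

B: What do the two bonds with changing order look like?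

A: The alkene bond shows a C2-C7 separation of 1.32 Å at the path's reactant end, C2-C7 at 1.35 Å at the transition state and C2-C7 at 1.48 Å in the path's last minimum. The bond from nitrogen to the methylene carbon shows an N4-C1 separation of 1.38 Å in the path's first minimum, N4-C1 at 1.37 Å at the saddle point and N4-C1 at 1.46 Å at the end of the path.

B: That leaves the new bond.

A: The optimised structures have C1-C2 at 1.55 Å at the product end of the path. The companion figure is C1-C2 at 2.32 Å in the transition structure. The forecast of 2.28 Å for C1-C2 was 0.04 Å too short. The potential approximates ωB97M-V in def2-TZVPD.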